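`N#Cc1ccc([C@H:4]([CH:5]=[CH2:2])[O:6][C:8](C(Cl)(Cl)Cl)=[NH:7])cc1`

I look at the groups first. C4 carries a benzene ring with a cyano group on it, one hydrogen, O6 and the vinyl carbon C5. C5 is double-bonded to C2, a methylene end. O6 links C4 to C8. C8 bears the trichloromethyl group and a double bond to N7, and N7 has one hydrogen.

The step as drawn is `N#Cc1ccc([C@H:4]([CH:5]=[CH2:2])[O:6][C:8](C(Cl)(Cl)Cl)=[NH:7])cc1>>N#Cc1ccc(/[CH:4]=[CH:5]\[CH2:2][NH:7][C:8](C(Cl)(Cl)Cl)=[O:6])cc1`.

The step drawn here, read from left to right, is a [3,3]-sigmatropic rearrangement of an allylic imidate to an amide (the Overman type).

I fix the bonds now. N7-C2 forms and O6-C4 breaks. C8-O6 rises to a double bond and N7-C8 drops to a single bond. C4-C5 rises to a double bond and C5-C2 drops to a single bond. The reacting atoms form a ring of six atoms at the transition state, a chair.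

How high is the climb? I have a blind forecast to go on. The forecaster reasoned that positive charge would build at C4 as the carbon-oxygen bond stretched. It reasoned that the benzylic position would help carry that charge, and that the cyano-bearing ring would temper the help. The forecaster thought that a benzylic carbon-oxygen bond would break more easily than an alkyl one. The forecaster judged that the trichloromethyl group would make N7 less nucleophilic and O6 a better leaving partner, and that the two effects would roughly offset. The forecaster concluded that the barrier would sit below that of an unsubstituted allylic system.

The far end was expected to lie well down. The forecaster reasoned that trading the imidate for the amide would be strongly favorable, and that conjugation of the new alkene with the ring would add to this.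

Now I need a number. Unless something else is named, an energy here is an electronic energy at ωB97M-V/def2-TZVP on geometries from B3LYP-D3(BJ)/def2-SVP in the gas phase, and a barrier is counted from the reactant at its lowest located minimum. The calculation finds a barrier in electronic energy above the reactant at its lowest located minimum at ωB97M-V/def2-TZVP//B3LYP-D3(BJ)/def2-SVP in the gas phase that comes to 36.0 kcal/mol. The blind forecast of 24.0 kcal/mol for the barrier in electronic energy above the reactant at its lowest located minimum at ωB97M-V/def2-TZVP//B3LYP-D3(BJ)/def2-SVP in the gas phase came out 12.0 kcal/mol too low.

Where do I count from? The minimum at the reactant end of the path is a starting point of its own. Counting from it, I get a barrier in electronic energy above the minimum at the reactant end of the path at ωB97M-V/def2-TZVP//B3LYP-D3(BJ)/def2-SVP in the gas phase that comes to 35.2 kcal/mol.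

Next I keep the geometries and change the level. With the saddle point and the minima on both sides kept as optimised at B3LYP-D3(BJ)/def2-SVP, the barrier in electronic energy above the reactant at its lowest located minimum in the gas phase comes to 27.7 kcal/mol at B3LYP-D3(BJ)/def2-SVP, 36.1 kcal/mol at ωB97X-D/def2-SVP, 36.2 kcal/mol at ωB97X-D/def2-TZVP and 36.0 kcal/mol at ωB97M-V/def2-TZVP. I take the shift against the geometry's own level. In electronic energy in the gas phase, the change from B3LYP-D3(BJ)/def2-SVP to ωB97X-D/def2-SVP//B3LYP-D3(BJ)/def2-SVP raises the barrier, counted from the reactant at its lowest located minimum, by 8.4 kcal/mol. I repeat that with the other basis set. In electronic energy in the gas phase, the change from B3LYP-D3(BJ)/def2-SVP to ωB97X-D/def2-TZVP//B3LYP-D3(BJ)/def2-SVP raises the barrier, counted from the reactant at its lowest located minimum, by 8.5 kcal/mol.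

Last I change the medium. Going from the gas phase to a conductor-like polarizable continuum model of acetonitrile at B3LYP-D3(BJ)/def2-SVP, in electronic energy, lowers the barrier, counted from the reactant at its lowest located minimum, by 1.7 kcal/mol. Staying with that solvent, going from the gas phase to the SMD (solvation model based on density) continuum model of acetonitrile at B3LYP-D3(BJ)/def2-SVP, in electronic energy, lowers the barrier, counted from the reactant at its lowest located minimum, by 2.0 kcal/mol. Now I turn to the other solvent. Going from the gas phase to a conductor-like polarizable continuum model of toluene at B3LYP-D3(BJ)/def2-SVP, in electronic energy, moves the barrier, counted from the reactant at its lowest located minimum, by 0.9 kcal/mol, which counts as about the same. Its second model is next. Going from the gas phase to the SMD (solvation model based on density) continuum model of toluene at B3LYP-D3(BJ)/def2-SVP, in electronic energy, moves the barrier, counted from the reactant at its lowest located minimum, by 0.9 kcal/mol, which counts as about the same.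

Where does the step lead? I get a -19.3 kcal/mol reaction energy in electronic energy between the separate, relaxed molecules of the two sides at ωB97M-V/def2-TZVP//B3LYP-D3(BJ)/def2-SVP in the gas phase. I also note a -18.5 kcal/mol reaction energy in electronic energy between the minima at the two ends of the path at ωB97M-V/def2-TZVP//B3LYP-D3(BJ)/def2-SVP in the gas phase. I add a -22.9 kcal/mol reaction energy in electronic energy between the minima at the two ends of the path at B3LYP-D3(BJ)/def2-SVP in the gas phase. The blind forecast of -17.0 kcal/mol for the reaction energy in electronic energy between the separate, relaxed molecules of the two sides at ωB97M-V/def2-TZVP//B3LYP-D3(BJ)/def2-SVP in the gas phase came out 2.3 kcal/mol too high.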